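`CC[n:9]1[n:6][c:3](-c2ccc(C(C)=O)cc2)[o:2][c:4]1=O`

C3-O2 and N9-C4 are the two bonds that have to break in `CC[n:9]1[n:6][c:3](-c2ccc(C(C)=O)cc2)[o:2][c:4]1=O>>CC[N-:9][N+:6]#[C:3]c1ccc(C(C)=O)cc1.O=[C:4]=[O:2]`. The step drawn here, read from left to right, is a loss of carbon dioxide from a 1,3,4-oxadiazol-2(3H)-one to a nitrile imine. And what do you have to make? No pair of atoms that stood apart in the reactant gets a new bond, which sends your eye to the bonds between neighbours.

Now look at the reactant, `CC[n:9]1[n:6][c:3](-c2ccc(C(C)=O)cc2)[o:2][c:4]1=O`. It holds a ring of five atoms, and you can walk round it: N9, N6, C3, O2, C4, and back to N9. What sits on these atoms? N9 carries an ethyl group. C4 carries a carbonyl oxygen outside the ring. C3 carries a phenyl ring, and that phenyl ring has an acetyl group para to C3. N6 and O2 carry nothing beyond their ring neighbours.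

What is new on the product side? O2 and C4 leave with the carbonyl oxygen as carbon dioxide, `O=[C:4]=[O:2]`, and C4-O2 rises to a double bond, the second of the two double bonds on C4. The other product is `CC[N-:9][N+:6]#[C:3]c1ccc(C(C)=O)cc1`, and there C3-N6 is a triple bond. Where do the formal charges land? N6 bears the positive one, and N9, with its ethyl group, bears the negative one.

Geometries from B3LYP-D3(BJ)/def2-SVP; on them electronic energies in the gas phase, barriers from the reactant at its lowest located minimum. The barrier of this step: 54.8 kcal/mol at B3LYP/def2-SVP; 54.7 kcal/mol at B3LYP-D3(BJ)/def2-SVP; the move, -0.1 kcal/mol. Eight of ten of the 92 steps of its class computed alike show a move between -0.2 kcal/mol and +0.2 kcal/mol, with a median of +0.1 kcal/mol: this step lies inside that span. The class's median move is small, +0.1 kcal/mol, so it is the allowance that counts; what carries over to a next step computed alike is the barrier at B3LYP/def2-SVP plus the class's median, with an allowance of 0.3 kcal/mol, as an estimate of the barrier at B3LYP-D3(BJ)/def2-SVP: in the class itself that held for eight of ten or more of the steps. Taken as it is, this step's barrier at B3LYP/def2-SVP misses the one at B3LYP-D3(BJ)/def2-SVP by 0.1 kcal/mol; adding the median gives 54.9 kcal/mol and leaves 0.2 kcal/mol: within the allowance; for this one step adding the median widens the miss. This step is itself among the 92 steps counted.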